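`N#Cc1cccc([C@H:5]2[CH:8]=[CH:9][CH2:3]2)c1>>N#Cc1cccc(/[CH:5]=[CH:8]/[CH:9]=[CH2:3])c1`

`c1ccc(C[C@H:5]2[CH:8]=[CH:9][CH2:3]2)cc1>>c1ccc(C/[CH:5]=[CH:8]/[CH:9]=[CH2:3])cc1`

The two reactions shown share their class: either one, taken from left to right as drawn, is an electrocyclic ring opening of a cyclobutene.

The single change between the two structures is the group on C5: a 3-cyanophenyl group in the 3-cyanophenyl member, a benzyl group in the benzyl member. On the left-hand side of each reaction stands a four-membered carbon ring made of C5, C8, C9 and C3, with its double bond between C8 and C9 and with C3 as a methylene. On the right-hand side stands an open chain of those four carbons, with two double bonds and with C3 as a methylene end. In both members the C5-C3 bond is gone on the right-hand side, and the ring with it. C5-C8 and C9-C3, single on the left, are double on the right; C8-C9, double on the left, is single on the right. The changed group stands on C5 on both sides, an atom whose bonds change. In the 3-cyanophenyl member a carbon of the benzene ring is bonded straight to C5, and the cyano group sits at the meta position of that ring, two ring bonds from the point of attachment. In the benzyl member a methylene carbon is bonded to C5, and the benzene ring is attached to that methylene, one carbon away from C5.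

Both reaction energies are defined alike: the difference between the reactant and the product, each at its lowest located minimum, with the left-hand side subtracted; the four numbers rest on the structures optimised in the gas phase; a difference of 1.0 kcal/mol or less is too close to call; above that, the lower reaction energy is the more negative or less positive one; only the medium changes; the reaction energies stay electronic and at B3LYP-D3(BJ)/def2-SVP.

The 3-cyanophenyl member's reaction energy in the gas phase amounts to -16.4 kcal/mol, the benzyl member's to -12.9 kcal/mol; the two differ by 3.5 kcal/mol, with the 3-cyanophenyl member the lower.

In a conductor-like polarizable continuum model of toluene, -17.0 kcal/mol is computed as the reaction energy of the 3-cyanophenyl member, -13.4 kcal/mol as that of the benzyl member; the two differ by 3.6 kcal/mol, with the 3-cyanophenyl member the lower.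

The benzyl member's reaction energy less the 3-cyanophenyl member's equals the energy of an exchange on paper, in which the benzyl member's reaction runs forwards and the 3-cyanophenyl member's backwards.

The shifts from the gas phase to the conductor-like model of toluene are -0.6 kcal/mol (the 3-cyanophenyl member) and -0.5 kcal/mol (the benzyl member); that takes the difference from +3.5 kcal/mol to +3.6 kcal/mol: a change of 0.1 kcal/mol.

In this class, where 177 pairs of 120 reactions are counted, this change of medium shifts a reaction energy by 0.4 kcal/mol and the difference within a pair by 0.2 kcal/mol, median sizes; in eight pairs out of ten the difference changes by at most 0.4 kcal/mol; for the 114 pairs that can be ranked in the gas phase, the ranking in the conductor-like model of toluene is the same in 108, reversed in none and too close to call in 6; this pair is part of that count.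

In the case of one more pair from this class, the difference in the conductor-like model of toluene can be put equal to the one in the gas phase, a rule that is off by 0.4 kcal/mol or less eight times out of ten; in 108 of the 114 ranked pairs the lower member stays the same; one reaction energy alone shifts by 0.4 kcal/mol in the median, at least double the 0.2 kcal/mol of a difference; the 0.4 kcal/mol reflects how the differences scatter, not how accurate the continuum model is.

In this pair the difference changes by 0.1 kcal/mol, within the rule's 0.4 kcal/mol; and the 3-cyanophenyl member keeps the lower reaction energy from the gas phase to the conductor-like model of toluene.

How often such an estimate holds was counted on some computed cases of the class; for further cases it may hold less often.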